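Trust the drawing and nothing else for now. At the reactant end of the path stand two molecules, the left side of this scheme: `CO[Si:5]C.CC(C)C[SiH3:4]>>CO[Si@H:5](C)[SiH2:4]CC(C)C`. Read that left side atom by atom. Si5 has two bonds as drawn, one to the oxygen of a methoxy group and one to a methyl carbon. Si4 has four: one to the carbon of an isobutyl group, two to unnamed hydrogens, and one to H4, the name used here for the hydrogen that moves. Now the right side. Si5 has four bonds there, the two it began with plus one to Si4 and one to the former H4. Si4 still has four, with Si5 in the place of H4. Counting the differences gives three changes. Si5-Si4 forms. Si5-H4 forms. Si4-H4 breaks.

The step drawn here, read from left to right, is an insertion of a silylene into the Si-H bond of a hydrosilane.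

The two unnamed hydrogens on Si4 stay on Si4 in the drawing, and the methoxy group stays on Si5. Every figure needs its terms: unless something else is named, an energy here is an electronic energy at B3LYP-D3(BJ)/def2-SVP in the gas phase and a barrier is counted from the complex of the two partners. By bond order is meant the Wiberg bond order in the IAO basis, by charge the IAO charge.

Start from Si5: how far from it do Si4 and H4 stand, and what bond order does Si4-H4 show? At 1% of the stretch of the path in which the bonds change, the electronic energy at B3LYP-D3(BJ)/def2-SVP in the gas phase is 1.2 kcal/mol above the complex of the two partners, with Si5-Si4 at 3.25 Å (bond order 0.09), Si5-H4 at 2.24 Å (0.10), Si4-H4 at 1.50 Å (0.84).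

Where, on that stretch, does the transition state lie? The transition state lies at 73% of the stretch of the path in which the bonds change. How high, then, does it stand? The climb comes out as a barrier that comes to 11.6 kcal/mol in electronic energy above the complex of the two partners at B3LYP-D3(BJ)/def2-SVP in the gas phase. Beside it stands a barrier that comes to 10.1 kcal/mol in electronic energy above the complex of the two partners at ωB97M-V/def2-TZVP//B3LYP-D3(BJ)/def2-SVP in the gas phase. Does a place on the stretch say how far the bonds themselves have come? Judged by how far the bond changes have come at the transition state, 59% on average (under 40% early, over 60% late), the transition state is central; the per cent of the stretch says where it lies on the way, which is another measure.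

Back to the bond that breaks, and to the two that form. What bond order remains to Si4-H4, and what have Si5-Si4 and Si5-H4 reached? At 98% of the stretch of the path in which the bonds change, the electronic energy at B3LYP-D3(BJ)/def2-SVP in the gas phase is 0.2 kcal/mol above the complex of the two partners, with Si5-Si4 at 2.32 Å (bond order 0.92), Si5-H4 at 1.56 Å (0.83), Si4-H4 at 2.29 Å (0.06). At 98% of that stretch the path is not yet at its end: the energy there lies 36.6 kcal/mol above the minimum at the product end of the path. The calculation gives a -36.4 kcal/mol reaction energy in electronic energy between the minima at the two ends of the path at B3LYP-D3(BJ)/def2-SVP in the gas phase.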